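Which groups sit on the reacting atoms? In `[CH3:9][OH:3]`, C9 carries O3 and three hydrogens, one of them H9, and O3 carries H3. In `COC(=O)C[N:1]=[C:5](C)C`, C5 carries two methyl groups and a double bond to N1, but no hydrogen, and N1 carries a methylene group joined to the carbonyl carbon of a methyl ester. The right side of the drawing holds `[CH2:9]=[O:3]` and `COC(=O)C[NH:1][CH:5](C)C`. The step drawn here, read from left to right, is an uncatalysed transfer of two hydrogens from an alcohol to an imine.

What is each molecule on the right? The alcohol, methanol, has become formaldehyde: C9 bears two hydrogens and O3 bears none. The imine has become an amine: N1 now bears the former H3, and C5, with the former H9 on it, is the carbon of an isopropyl group on N1.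

Which bonds are new, and which are gone? H9-C5 and H3-N1 form. H9-C9 and O3-H3 break. H9 passes from C9 to C5, and H3 passes from O3 to N1, so the two hydrogens leave neighbouring atoms of the alcohol and arrive on neighbouring atoms of the imine. C9-O3 rises to a double bond, and C5-N1 drops to a single bond.

Each reaction energy is taken between the separate, relaxed molecules of the two sides; both levels are run on one set of geometries, from B3LYP-D3(BJ)/def2-SVP; the comparison is of electronic energies in the gas phase. At B3LYP-D3(BJ)/def2-SVP this step's reaction energy is -1.3 kcal/mol; at ωB97M-V/def2-TZVP it is 0.0 kcal/mol: a shift of +1.3 kcal/mol. Within the class, over 168 counted steps, the median shift is +1.7 kcal/mol and eight of ten fall between +0.2 kcal/mol and +2.8 kcal/mol; among those counted, this step lies inside that span. As to a further step of the class, the estimate of the reaction energy at ωB97M-V/def2-TZVP is the value at B3LYP-D3(BJ)/def2-SVP plus 1.7 kcal/mol, with a margin of 1.5 kcal/mol, as far as that span reaches from the median; that margin is on the change of level alone. This step by the rule: -1.3 kcal/mol plus 1.7 kcal/mol comes to 0.4 kcal/mol; the calculation at ωB97M-V/def2-TZVP has 0.0 kcal/mol; the difference, 0.4 kcal/mol, is inside the margin.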